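`[CH:7]#[N+:2][NH-:6].C[C:9]#[C:1]C#N`

Nothing here is taken on trust, so start with what can be counted. The bonds change within a ring of five atoms: C7, N2 and N6 from `[CH:7]#[N+:2][NH-:6]`, C9 and C1 from `C[C:9]#[C:1]C#N`. In the three-atom partner, C7 carries a hydrogen and is drawn with a triple bond to N2, which bears the positive formal charge. N6 is drawn with one hydrogen and the negative formal charge. In the other partner, C9 carries the methyl group and C1 the cyano group, and a triple bond joins them. The product is `C[c:9]1[nH:6][n:2][cH:7][c:1]1C#N`.

Two bonds are new: C7-C1 forms, and N6-C9 forms. These two join the ends of one partner to the two alkyne carbons of the other, so the five-membered ring closes. N6 keeps its hydrogen in the product, C7 keeps its own, and the methyl and cyano groups stay where they were, on C9 and C1.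

What has to be known? Where on the path does the transition state lie? How high is it? Do the two new bonds change as a pair, or does one go alone for a while? And where do the atoms stand at the middle and at the end of the path?

A sceptic asks for definitions as well as numbers. On the bonding measures, by bond order is meant the Wiberg bond order in the IAO basis, by charge the IAO charge. On the energies, what follows is electronic energy at B3LYP-D3(BJ)/def2-SVP in the gas phase wherever nothing else is named, with each barrier counted from the complex of the two partners.

Take the location of the top of the path as the opening question. The calculation places it plainly: the transition state comes at 25% of the stretch of the path in which the bonds change. How high is that point? The calculation gives a 12.2 kcal/mol barrier in electronic energy above the complex of the two partners at B3LYP-D3(BJ)/def2-SVP in the gas phase. One functional and one basis set are a thin ground for any height, and a second treatment on the same geometry gives a 12.5 kcal/mol barrier in electronic energy above the complex of the two partners at ωB97M-V/def2-TZVP//B3LYP-D3(BJ)/def2-SVP in the gas phase.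

Now the sequence. The two new bonds are of different kinds, one between two carbons and one between nitrogen and carbon. Does either of them run on its own? According to the calculation, along the path N6-C9 and C7-C1 change together.

That statement asks to be looked at in the molecule itself. The middle of the path is the place to look, with the two gaps between the partners and their bond orders side by side. The calculation finds that 50% into the stretch of the path in which the bonds change, the electronic energy at B3LYP-D3(BJ)/def2-SVP in the gas phase stands at -0.7 kcal/mol above the complex of the two partners; C7-C1 is 2.06 Å long (bond order 0.56), N6-C9 is 2.01 Å long (0.59).

What remains is the product end. There the things to inspect are the same two contacts, now as ring bonds, and the energy of the closed ring against the starting complex. In the calculation, 100% into that stretch the energy stands at -87.3 kcal/mol; C7-C1 is 1.48 Å long (bond order 1.20), N6-C9 is 1.42 Å long (1.23).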